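`C1CC(CC[S@H+:9][SiH2-:1])C1`

S9 and Si1 are the reacting atoms of this molecule, bonded to each other, with H9 on S9, two further hydrogens on Si1, and a two-carbon chain leading from S9 to a carbon ring: `C1CC(CC[S@H+:9][SiH2-:1])C1>>C1CC(CC[S:9][SiH3:1])C1`. In plain form, the left side is `[SiH2-][SH+]CCC1CCC1` and the right side is `[SiH3]SCCC1CCC1`. As drawn, from left to right, this step is a shift of a hydrogen from sulfur to silicon in the Lewis adduct of a silylene with a single thiol molecule, the second half of the insertion into the S-H bond, computed in the gas phase. The ring has four carbon atoms, and the chain stands on one of them. On the left, the molecule carries two formal charges, plus on S9 and minus on Si1, and the whole is neutral. On the right stands a neutral sulfide with a silyl group on sulfur, and both formal charges are gone. The S9-H9 bond is gone on the product side. The Si1-H9 bond is new there, and Si1 bears three hydrogens, the former H9 among them. A single level serves throughout, B3LYP-D3(BJ)/def2-SVP in the gas phase, for geometries and harmonic frequencies too; for both reaction energies the reactant side's energy is taken off the product side's: a difference between the reactant and the product, each at its lowest located minimum; the class is one in which one molecule becomes another; free energies are for ideal gases at 298.15 K, each species at 1 atm; the entropy term of a correction is minus that temperature times the change of entropy, so a loss of entropy gives it a plus sign. This step's reaction energy: -43.5 kcal/mol in electronic energy, -42.4 kcal/mol in free energy; the correction is +1.1 kcal/mol. The number of molecules stays the same, so translation and nearly all rotation carry over: the entropy term alone comes to +0.6 kcal/mol; the remaining +0.5 kcal/mol of the correction comes from zero-point energy and thermal enthalpy. Leaving the class aside and counting all 17,607 computed steps in which one molecule becomes another, none larger than 26 non-hydrogen atoms, the middle one of the corrections is +0.1 kcal/mol; four in five stay between -1.6 kcal/mol and +3.1 kcal/mol; without a class to go by, the rule by the count of molecules gives the estimate: the electronic reaction energy itself, with a margin of 3.0 kcal/mol. Taken by itself, this class has 141 counted steps with a median correction of +1.3 kcal/mol, and +0.5 kcal/mol to +2.2 kcal/mol holds four in five; this step lies inside that range. For a further step of the class: add 1.3 kcal/mol to its electronic reaction energy to obtain the one in free energy; margin 0.9 kcal/mol (that range's widest reach from the median: at least four in five of the counted corrections are inside that margin); such a margin covers the correction alone and says nothing of how accurate either reaction energy is; 0.9 kcal/mol on a median correction of 1.3 kcal/mol: more than half: what the class adds for a further step is the direction of the correction more than a number. On this step the rule by the count of molecules adds nothing: -43.5 kcal/mol against -42.4 kcal/mol computed, 1.1 kcal/mol apart, inside the count's margin of 3.0 kcal/mol. Worked with the class's median, -43.5 kcal/mol plus 1.3 kcal/mol comes to -42.2 kcal/mol, which lies 0.2 kcal/mol from the computed -42.4 kcal/mol, inside the class's margin of 0.9 kcal/mol; on this step the class's rule is the closer of the two.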